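`O=[S@:8]1[CH2:2][CH:9]=[CH:6][C@H:3](c2ccc(Cl)cc2)[O:7]1`

Notes for later. The ring to watch has six atoms as drawn: S8, C2, C9, C6, C3 and O7, with O7 joined back to S8. The step with its labels: `O=[S@:8]1[CH2:2][CH:9]=[CH:6][C@H:3](c2ccc(Cl)cc2)[O:7]1>>O=[S:8]=[O:7].Clc1ccc(/[CH:3]=[CH:6]/[CH:9]=[CH2:2])cc1`. The step drawn here, read from left to right, is a retro-hetero-Diels-Alder loss of sulfur dioxide from a sultine to a diene.

S8 carries the exocyclic oxygen and stands between the ring oxygen O7 and the methylene carbon C2. C9 and C6 are the two alkene carbons of the ring, with one hydrogen each. C3 is the ring carbon on O7, and it bears one hydrogen and the para-chlorophenyl group. S8 and C3 are both drawn as stereocentres. At the transition state the reacting atoms form a ring of six atoms, exo. C2-S8 breaks and C3-O7 breaks. C2-C9 rises to a double bond, C6-C3 rises to a double bond, and C9-C6 drops to a single bond. O7-S8 rises to a double bond. The products are sulfur dioxide and an open-chain diene, with C2 now a terminal alkene carbon and the C6-C3 double bond drawn trans.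

In this class one molecule passes through the saddle point; its barriers here are measured from the reactant at its lowest located minimum, at B3LYP-D3(BJ)/def2-SVP, gas phase, on that level's own geometries and harmonic frequencies. Vibrations keep half a quantum each even at absolute zero: the zero-point energy; its change on the way to the saddle point goes into the barrier. For this step the calculation gives 15.3 kcal/mol in electronic energy and 14.0 kcal/mol with zero-point energy: its correction is -1.3 kcal/mol. -1.7 kcal/mol is the median correction over 324 of the class's steps, and -1.9 kcal/mol to -1.5 kcal/mol holds four in five of them; the step told here lies over that range. An estimate for a further step of the class: its electronic barrier with 1.7 kcal/mol taken off, give or take 0.2 kcal/mol; at least four counted steps in five bear that out. Tried on this step: 15.3 kcal/mol with 1.7 kcal/mol taken off comes to 13.6 kcal/mol; the calculation gives 14.0 kcal/mol: 0.4 kcal/mol off, outside the margin.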